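`CC(C)(C)[C:3]([CH:9]=[CH2:7])=[CH2:2].FC[CH:1]=[O:6]`

Question: how does the group on C3 of the diene, tert-butyl in one member and bromo in the other, change the barrier and the transition state of its ring closure with fluoroacetaldehyde?

Answer: the drawn reactions come first. The tert-butyl member is `CC(C)(C)[C:3]([CH:9]=[CH2:7])=[CH2:2].FC[CH:1]=[O:6]>>CC(C)(C)[C:3]1=[CH:9][CH2:7][C@@H:1](CF)[O:6][CH2:2]1`, and the bromo member is `Br[C:3]([CH:9]=[CH2:7])=[CH2:2].FC[CH:1]=[O:6]>>FC[C@@H:1]1[CH2:7][CH:9]=[C:3](Br)[CH2:2][O:6]1`. C3 carries the varied group in both, and the aldehyde is the same molecule in both. C3 itself gains no new bond, but its neighbour C2 does: C2-O6 forms there, and C7-C1 forms at the other end of the diene. C7 and C2 are the two methylene ends of the diene, and C1 and O6 are the carbonyl atoms of the aldehyde, so a six-membered ring closes. C9-C3 rises to a double bond, while C7-C9, C3-C2 and C1-O6 each drops to a single bond.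

The forecaster reasoned that the tert-butyl group would raise the electron density of the diene and would strengthen its interaction with the aldehyde. The forecaster expected the bromine atom to pull electron density out of the diene. It reasoned that a diene poorer in electrons would react more slowly with the electrophilic aldehyde. The forecaster judged that this electronic effect should dominate, and it expected the tert-butyl member to have the lower barrier by a definite gap.

Unless something else is named, barriers are counted from the separated molecules and given in electronic energy, in the gas phase, at ωB97M-V/def2-TZVP//B3LYP-D3(BJ)/def2-SVP. The blind forecast that the tert-butyl member would have the lower barrier holds: the barrier in electronic energy above the separated molecules at ωB97M-V/def2-TZVP//B3LYP-D3(BJ)/def2-SVP in the gas phase for the tert-butyl member, 21.9 kcal/mol, is lower than that for the bromo member, 25.3 kcal/mol. In the calculation, the barrier in electronic energy above the separated molecules at ωB97M-V/def2-TZVP//B3LYP-D3(BJ)/def2-SVP in the gas phase of the tert-butyl member lies 3.4 kcal/mol below that of the bromo member. Turning to the size of that gap, the blind forecast of 1.5 kcal/mol for the gap by which the tert-butyl member would lie below the other, both barriers taken in electronic energy above the separated molecules at ωB97M-V/def2-TZVP//B3LYP-D3(BJ)/def2-SVP in the gas phase, came out 1.9 kcal/mol too small, which counts as a hit.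

Now the two transition states, both on the exo path, with a ring of six reacting atoms. The forming C2-O6 bond stands beside the varied group. The charge on its oxygen is the first thing to ask about. By bond order is meant the Wiberg bond order in the IAO basis, by charge the IAO charge, at B3LYP-D3(BJ)/def2-SVP. The optimised structures show O6 with a charge of -0.46 e at the transition state of the tert-butyl member, and beside it O6 with a charge of -0.44 e at the transition state of the bromo member. The other measures of the reacting atoms and forming bonds come as one finding: the two members are about the same in the mean share of their change in bond order that the two forming bonds have made, the charge on C7, the charge on C2, the charge on C1 and the synchronicity, all at the transition state. As to the position on the path, the transition state is central in both members.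

Both paths end at the ring drawn above. The reaction energy in electronic energy between the separate, relaxed molecules of the two sides at ωB97M-V/def2-TZVP//B3LYP-D3(BJ)/def2-SVP in the gas phase for the tert-butyl member, -32.6 kcal/mol, is lower than that for the bromo member, -30.8 kcal/mol. Finally, for the method that supplied the geometries, the barrier in electronic energy above the separated molecules at B3LYP-D3(BJ)/def2-SVP in the gas phase for the bromo member, 19.2 kcal/mol, is higher than that for the tert-butyl member, 14.6 kcal/mol.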